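`CC(=O)N(C)[C:6]1=[C:1](C(F)(F)F)[N:7](C)[C:5](=[O:9])[C:8]1=O>>CC(=O)N(C)[C:6](/[C:1](C(F)(F)F)=[N:7]/C)=[C:8]=O.[C-:5]#[O+:9]`

`COC(OC)[C:6]1=[C:1](C(F)(F)F)[N:7](C)[C:5](=[O:9])[C:8]1=O>>COC(OC)[C:6](/[C:1](C(F)(F)F)=[N:7]/C)=[C:8]=O.[C-:5]#[O+:9]`

As drawn, from left to right, either reaction is a loss of carbon monoxide from a pyrrole-2,3-dione to an imidoylketene.

The single change between the two structures is the group on C6: an acetyl(methyl)amino group in the acetyl(methyl)amino member, a dimethoxymethyl group in the dimethoxymethyl member. The acetyl(methyl)amino member has this group joined to C6 through a nitrogen that also carries a methyl group and an acetyl group. The dimethoxymethyl member has it joined through a carbon that also carries two methoxy groups and a hydrogen. Everything else in the two reactants is drawn alike. Each holds a five-membered ring of four carbons and one nitrogen. In that ring C6 is double-bonded to C1, which bears a trifluoromethyl group; C1 is joined to N7, which bears a methyl group; N7 is joined to the carbonyl carbon C5, with its oxygen O9; C5 is joined to a second carbonyl carbon, C8, and C8 is joined back to C6.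

In both members the same two bonds break, N7-C5 and C5-C8, and no new bond forms. C5 departs with O9 as carbon monoxide. N7-C1 rises to a double bond, C8-C6 rises to a double bond, C5-O9 rises to a triple bond, and C6-C1 drops to a single bond. The varied group sits on C6, an atom that keeps all its neighbours; C6 stands next to C8, which loses its bond to C5. The second product is an open-chain imidoylketene, in which C6 carries the varied group, the ketene carbon C8 and the imidoyl carbon C1.

No lower barrier is named where the two lie within 1.0 kcal/mol; each structure is the one optimised at B3LYP-D3(BJ)/def2-SVP, whatever the level of its energy; the two barriers have the same kind of zero: the reactant at its lowest located minimum; the barriers are given in electronic energy, in the gas phase. The acetyl(methyl)amino member's barrier stands at 50.5 kcal/mol and the dimethoxymethyl member's at 48.7 kcal/mol at B3LYP/def2-SVP: the dimethoxymethyl member has the lower barrier, by 1.8 kcal/mol. The barriers at B3LYP-D3(BJ)/def2-SVP are 49.8 kcal/mol for the acetyl(methyl)amino member and 47.6 kcal/mol for the dimethoxymethyl member, a gap of 2.2 kcal/mol with the dimethoxymethyl member as the lower. The acetyl(methyl)amino member's barrier moves by -0.7 kcal/mol from B3LYP/def2-SVP to B3LYP-D3(BJ)/def2-SVP, the dimethoxymethyl member's by -1.1 kcal/mol: the gap (the dimethoxymethyl member's barrier less the acetyl(methyl)amino member's) goes from -1.8 kcal/mol to -2.2 kcal/mol and so moves by 0.4 kcal/mol. Taking the counted pairs of the class together, 202 pairs of 139 reactions, 0.6 kcal/mol is the median size of a barrier's move and 0.2 kcal/mol that of a gap's; eight of ten gaps move by 0.3 kcal/mol or less; 143 of the pairs have a gap that is called at B3LYP/def2-SVP: at B3LYP-D3(BJ)/def2-SVP the order is kept in 136 of these, turned round in none and too close to call in 7; this pair is one of those counted. For a further pair of this class, take the gap at B3LYP/def2-SVP as the estimate of the gap at B3LYP-D3(BJ)/def2-SVP, usually to within 0.3 kcal/mol; against a gap's 0.2 kcal/mol, a barrier's own median move is 0.6 kcal/mol: twice as much or more; how true either level is lies outside these numbers. For this pair the gap's move is 0.4 kcal/mol: beyond the 0.3 kcal/mol that covers eight cases of ten; the order of the two holds, with the dimethoxymethyl member the lower at B3LYP/def2-SVP as at B3LYP-D3(BJ)/def2-SVP.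

How often such an estimate holds was counted on some computed cases of the class; for further cases it may hold less often.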